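`C[C:3](=O)[O:7]/[C:5](C)=[N:8]/C1OCCO1`

N8-C3 and O7-C3 are the two bonds to look for in this drawn reaction: `C[C:3](=O)[O:7]/[C:5](C)=[N:8]/C1OCCO1>>C[C:3](=O)[N:8](C1OCCO1)[C:5](C)=[O:7]`. The step drawn here, read from left to right, is a Mumm rearrangement.

The molecule on the left is an open chain with a ring on one end. C3 is an acetyl carbon: it carries a methyl group and a doubly bonded oxygen, and it has a single bond to O7. O7 is the bridge in the chain, with single bonds to C3 and C5. C5 carries a second methyl group and has a double bond to N8. N8 has two neighbours as drawn, C5 and a carbon of a five-membered ring, and it carries no hydrogen. That ring holds three carbons and two oxygens. Its carbon on N8 stands between the two ring oxygens and carries one hydrogen. Along the chain, the atoms between C3 and N8 are O7 and C5.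

The step is the exchange of one partner on C3. N8-C3 forms and O7-C3 breaks. C5-O7 rises to a double bond, and C5-N8 drops to a single bond. The two methyl groups, the doubly bonded oxygen on C3 and the five-membered ring appear on both sides as drawn, and one molecule gives one molecule. In the product, N8 bears three carbons: C3, C5 and the ring carbon. C3 and C5 now each bear a methyl group and a doubly bonded oxygen, and the one on C5 is O7.

Barriers from the reactant at its lowest located minimum, in electronic energy, in the gas phase, on geometries optimised at B3LYP-D3(BJ)/def2-SVP. 16.2 kcal/mol at B3LYP-D3(BJ)/def2-SVP, 16.5 kcal/mol at B3LYP-D3(BJ)/def2-TZVP: this step's barrier moves by +0.3 kcal/mol between the two. The class's own record, 52 steps computed alike: a median move of 0.0 kcal/mol, eight of ten from -0.5 kcal/mol to +0.5 kcal/mol: this step lies inside that span. Between B3LYP-D3(BJ)/def2-SVP and B3LYP-D3(BJ)/def2-TZVP the class's median move is small, 0.0 kcal/mol: on a next step of this class computed alike it is the allowance that counts: 0.5 kcal/mol around the barrier at B3LYP-D3(BJ)/def2-SVP with the median added, as in eight of ten or more of these steps. For this step too the sum came within the allowance: 16.2 kcal/mol, 0.3 kcal/mol from its barrier at B3LYP-D3(BJ)/def2-TZVP; taken as it is, the barrier at B3LYP-D3(BJ)/def2-SVP misses that at B3LYP-D3(BJ)/def2-TZVP by 0.3 kcal/mol; this step is one of the 52 steps counted.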